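I begin with what the forecaster had in front of it. It could see the structures, the bonds that change, the level and the medium. It could not see a single number of the calculation. I take the same seat and read the drawing: `C1CC[CH:5]=[N+:7]([O-:1])C1.c1cc(C[C:2]#[CH:3])co1>>c1cc(C[C:2]2=[CH:3][C@@H:5]3CCCC[N:7]3[O:1]2)co1`.

As drawn, from left to right, this step is a 1,3-dipolar cycloaddition of a nitrone to an alkyne.

Partner A is `[O-:1][N+:7]1=[CH:5]CCCC1`, which bears O1, C5 and N7, and partner B is `[CH:3]#[C:2]Cc1ccoc1`, which bears C2 and C3.

I start with partner A. It is a six-membered ring. Inside that ring, C5 is double-bonded to N7. N7 also bears O1, with a formal plus on the nitrogen and a formal minus on the oxygen. Now partner B. It is a terminal alkyne. C3 is the end carbon and bears a hydrogen. C2 bears a methylene group, and that methylene carries a furan ring. Two bonds form: C5-C3 and O1-C2. C5-N7 drops to a single bond. The product keeps the six-membered ring and has a new five-membered ring fused onto it.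

Now I follow the forecaster. The forecaster reasoned that the alkyne would be neither strongly activated nor strongly polarized. The forecaster judged that the locked ring of partner A would help the barrier. It expected the loss of the triple bond to keep that barrier from being small. The forecaster thought that the carbon-carbon interaction would be the stronger one and that the alkyne end at C3 would be easy to reach. It expected C5-C3 to be noticeably shorter than O1-C2 at the transition state. The oxygen should lag behind. The forecaster reasoned that the step should be strongly exothermic because two pi bonds and a charged dipole would be traded for two sigma bonds and a neutral ring. It concluded that the transition state should come early with both forming bonds still long.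

I turn to the calculation. Unless the sentence names something else, read every energy as electronic energy at ωB97M-V/def2-TZVP on geometries from B3LYP-D3(BJ)/def2-SVP in the gas phase and every barrier as measured from the separated molecules. The path runs in one stage, and the saddle point has a single imaginary frequency of 409i cm-1. How high is it? The climb comes out as an 8.1 kcal/mol barrier at ωB97M-V/def2-TZVP//B3LYP-D3(BJ)/def2-SVP in the gas phase, in electronic energy, above the separated molecules. The blind forecast of 16.5 kcal/mol for the barrier in electronic energy above the separated molecules at ωB97M-V/def2-TZVP//B3LYP-D3(BJ)/def2-SVP in the gas phase came out 8.4 kcal/mol too high. From end to end, the step comes with a -52.7 kcal/mol reaction energy at ωB97M-V/def2-TZVP//B3LYP-D3(BJ)/def2-SVP in the gas phase, in electronic energy, between the separate, relaxed molecules of the two sides.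

Next I look at the carbon-carbon contact. The optimised structure has C5-C3 measuring 2.17 Å at the transition state. The forecast of 2.18 Å for C5-C3 came out 0.01 Å too long, which counts as a hit. I move to the oxygen end of the new ring. The same structure has O1-C2 measuring 2.17 Å. The forecast of 2.36 Å for O1-C2 came out 0.19 Å too long. The other end of the path has C5-C3 measuring 1.52 Å at the product end of the path and O1-C2 measuring 1.38 Å.

What about the frontier orbitals? Partner A has the HOMO of partner A at -5.6 eV at B3LYP-D3(BJ)/def2-SVP and the LUMO of partner A at -0.4 eV at B3LYP-D3(BJ)/def2-SVP. Partner B has the HOMO of partner B at -6.4 eV at B3LYP-D3(BJ)/def2-SVP and the LUMO of partner B at 0.1 eV at B3LYP-D3(BJ)/def2-SVP. The gap from the HOMO of partner A to the LUMO of partner B at B3LYP-D3(BJ)/def2-SVP, 5.8 eV, and the gap from the HOMO of partner B to the LUMO of partner A at B3LYP-D3(BJ)/def2-SVP, 6.0 eV, are about the same.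

I fix one convention before going on. Charges are IAO charges and bond orders are Wiberg bond orders in the IAO basis, at B3LYP-D3(BJ)/def2-SVP. Does electron density pass between the partners? Partner A has given up 0.04 e of charge at the transition state, and partner B has taken up 0.04 e of charge at the transition state.

My final question is how far the bonds have come. The two new contacts show C5-C3 with a bond order of 0.34 at the transition state and O1-C2 with a bond order of 0.28. Beside them stand C5-N7 with a bond order of 1.38, C3-C2 with a bond order of 2.50 and O1-N7 with a bond order of 1.21. The two forming bonds have made 31% of their change in bond order on average. The blind forecast that the transition state would be early holds: the saddle point is early.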